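Which bonds have to be made and broken, by their atom labels? Read them off the reaction: `CO[B:5](OC)[CH2:3]/[CH:1]=[CH:7]/c1ccccn1>>CO[B:5](OC)[C@H:7](c1ccccn1)[CH:1]=[CH2:3]`. As drawn, from left to right, this step is a 1,3-borotropic shift of an allylboron compound. B5-C7 is the new bond, and B5-C3 is the one that breaks. What is the reactant? It has one boron atom, B5, carrying two methoxy groups through oxygen and a carbon chain through C3. C3 is a methylene carbon with two hydrogens, joined by a single bond to C1. C1 bears one hydrogen and is joined by a double bond to C7. C7 bears one hydrogen and a pyridine ring, attached through the ring carbon next to the ring nitrogen. The double bond is drawn trans, with C3 and the ring on opposite sides. In the reactant, then, you find boron at one end of the chain of C3, C1 and C7, and the ring at the other end. What else has to change? Two bond orders in that chain: C1-C7 drops to a single bond, and C3-C1 rises to a double bond. Each hydrogen stays on its carbon, and the two methoxy groups stay on B5. Nothing changes in the pyridine ring, six-membered on both sides, and its nitrogen is bonded to no boron in either structure as drawn. What is new in the product? C7 now bears boron, its hydrogen, the ring and C1, four different groups, drawn with one defined configuration. C3 is now the methylene end of a terminal vinyl group.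

Barriers from the reactant at its lowest located minimum, in electronic energy, in the gas phase, on geometries optimised at B3LYP-D3(BJ)/def2-SVP. From B3LYP/def2-SVP to B3LYP-D3(BJ)/def2-SVP this step's barrier goes from 42.4 kcal/mol to 39.6 kcal/mol: by -2.8 kcal/mol. Its class, 49 steps computed alike, has a median of -2.5 kcal/mol for that change, with eight of ten from -3.0 kcal/mol to -1.6 kcal/mol: this step lies inside that span. Add the class's median to a barrier at B3LYP/def2-SVP: in eight of ten or more of these steps the sum lay within 0.9 kcal/mol of the barrier at B3LYP-D3(BJ)/def2-SVP; on a next step of the class allow for as much. For this step the sum is 39.9 kcal/mol and the barrier at B3LYP-D3(BJ)/def2-SVP 39.6 kcal/mol: 0.3 kcal/mol apart, within the allowance; taken as it is, the barrier at B3LYP/def2-SVP misses that at B3LYP-D3(BJ)/def2-SVP by 2.8 kcal/mol; this step is one of the 49 steps counted.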